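Look at the reaction as drawn, and keep your eye on the atoms that carry labels: `CS(=O)(=O)[N:1]=[N+:2]=[N-:9].C[C:7](C1CC1)=[CH2:6]>>CS(=O)(=O)[N:1]1[N:2]=[N:9][C@@:7](C)(C2CC2)[CH2:6]1`. N1 carries the methanesulfonyl group, while N9, at the end of the nitrogen chain, carries no group at all. On the other molecule, C6 is a bare methylene end, and C7 carries a methyl group and a cyclopropyl ring. As drawn, from left to right, this step is a 1,3-dipolar cycloaddition of an azide to an alkene. To keep the two molecules apart, note that partner A is `CS(=O)(=O)[N:1]=[N+:2]=[N-:9]`, which bears N1, N2 and N9, and partner B is `[CH2:6]=[C:7](C)C1CC1`, which bears C6 and C7.

What has to happen? Two bonds form, N1-C6 and N9-C7, and they close a ring of five atoms. N1-N2 drops to a single bond, and so does C6-C7. That leaves you with some open questions. What do the new bonds look like at the transition state? Which partner gives electrons? What does it cost to bend each partner into shape? How high is the barrier, and where does the step end?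

Start with the geometry. The optimised transition state has N1-C6 at 2.17 Å and N9-C7 at 2.19 Å at the transition state. For comparison, the product end of the path has N1-C6 measuring 1.47 Å at the product end of the path and N9-C7 measuring 1.50 Å.

Now for the electronic picture. Charges are IAO charges and bond orders are Wiberg bond orders in the IAO basis, at B3LYP-D3(BJ)/def2-SVP. How do the two new bonds compare? The bond order of N1-C6 at the transition state, 0.32, and that of N9-C7, 0.32, are about the same. And how far have they come? The two forming bonds have made 34% of their change in bond order on average at the transition state, and the same structure has a synchronicity of 0.99 at the transition state. And the bonds within the partners themselves? Here you find N1-N2 with a bond order of 1.33 at the transition state, C6-C7 with a bond order of 1.51 and N2-N9 with a bond order of 2.15. Where does that put this point on the path? This is an early transition state, and along the path the bonds change in one stage.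

So who gives electrons? In the calculation, partner B has given up 0.14 e of charge at the transition state, and partner A has taken up 0.14 e of charge at the transition state. Which orbital pair stands closer? Look at the frontier orbitals: the gap from the HOMO of partner A to the LUMO of partner B at B3LYP-D3(BJ)/def2-SVP, 8.6 eV, is larger than the gap from the HOMO of partner B to the LUMO of partner A at B3LYP-D3(BJ)/def2-SVP, 4.5 eV.

Let us turn to energies. The setting, unless another is named: electronic energy, ωB97M-V/def2-TZVP//B3LYP-D3(BJ)/def2-SVP, the gas phase, with a barrier measured from the separated molecules. What does the bending cost? The electronic distortion energy of partner A at B3LYP-D3(BJ)/def2-SVP in the gas phase, 26.4 kcal/mol, is larger than that of partner B, 7.5 kcal/mol. Once bent, the two partners meet with an electronic interaction energy of -21.9 kcal/mol between the two distorted partners at the transition state at B3LYP-D3(BJ)/def2-SVP in the gas phase. How high is the barrier, then? The calculation gives a barrier that comes to 19.8 kcal/mol in electronic energy above the separated molecules at ωB97M-V/def2-TZVP//B3LYP-D3(BJ)/def2-SVP in the gas phase. And where does the step end? It ends with a reaction energy of -32.2 kcal/mol in electronic energy between the separate, relaxed molecules of the two sides at ωB97M-V/def2-TZVP//B3LYP-D3(BJ)/def2-SVP in the gas phase.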